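Let us put the two molecules side by side and read them as drawn. The first is `CC(=O)[C:3]#[N+:4][O-:2]`: a linear unit of C3, N4 and O2, with a formal positive charge on N4 and a formal negative charge on O2, and an acetyl group attached to C3. The second is `C1CC1[CH:7]=[CH2:1]`: an alkene in which C1 is the unsubstituted methylene end and C7 carries a cyclopropyl ring. The product is `CC(=O)[C:3]1=[N:4][O:2][C@@H:7](C2CC2)[CH2:1]1`, a five-membered ring holding one nitrogen and one oxygen, with the acetyl group still on C3 and the cyclopropyl group still on C7.

We go through the bonds one by one. C3-C1 forms. O2-C7 forms. C3-N4 is drawn triple at the start and double in the product. C1-C7 drops to a single bond. So the carbon end of the three-atom unit goes to the methylene carbon, and the oxygen end goes to the carbon that bears the cyclopropyl ring. At the transition state the reacting atoms form a ring of five atoms.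

What is open? Where on the path does the transition state lie? How high is it? And do the two new bonds close at one pace, or one after the other?

We need two conventions on the board, and then we walk. For the energies, energies are given in electronic energy at B3LYP-D3(BJ)/def2-SVP in the gas phase, unless something else is named, and a barrier is counted from the complex of the two partners. For the bonds, by bond order is meant the Wiberg bond order in the IAO basis, by charge the IAO charge.

We start at the reactant end and look at the two gaps that have to close, the carbon-carbon one and the oxygen-carbon one. In the calculation, 1% into the stretch of the path in which the bonds change, the electronic energy at B3LYP-D3(BJ)/def2-SVP in the gas phase stands at 7.1 kcal/mol above the complex of the two partners; C3-C1 is 2.53 Å long (bond order 0.06), O2-C7 is 2.94 Å long (0.04).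

Now the top of the path. On its location, the transition state comes at 22% of the stretch of the path in which the bonds change. For its height the path itself has a barrier of 10.5 kcal/mol in electronic energy above the complex of the two partners at B3LYP-D3(BJ)/def2-SVP in the gas phase. A single-point energy on the same geometries yields a barrier of 13.4 kcal/mol in electronic energy above the complex of the two partners at ωB97M-V/def2-TZVP//B3LYP-D3(BJ)/def2-SVP in the gas phase.

Next, the question of pace. We follow each new bond by its bond order along the path and ask where each reaches its midpoint. The computed path says that C3-C1 is half changed at 34% of the stretch of the path in which the bonds change, and that O2-C7 is half changed at 62% of that stretch. As for the sequence, along the path C3-C1 changes before O2-C7.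

What remains is the product end. There we look again at the same two distances, now inside the closed ring, and at where the energy stands relative to our zero. The optimised path shows that 98% into the stretch of the path in which the bonds change, the electronic energy at B3LYP-D3(BJ)/def2-SVP in the gas phase stands at 33.8 kcal/mol below the complex of the two partners; C3-C1 is 1.51 Å long (bond order 0.98), O2-C7 is 1.64 Å long (0.79).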